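How far along its path does the saddle point of this step lie, how does that place go with the reaction energy, and does this step go with its class?

Start from the groups as drawn. In the reactant `C[C@H:3]1[CH:1]=[C:2]([N+](=O)[O-])[O:8]1` a nitro group sits on C2, a methyl group and one hydrogen sit on C3, and one hydrogen sits on C1. O8 carries no group and is bonded to C2 and C3 alone. The nitro group is drawn with a positive nitrogen and a negative oxygen, and the molecule as a whole is neutral. C3 is the one stereocentre, drawn with a defined configuration.

The step is drawn as `C[C@H:3]1[CH:1]=[C:2]([N+](=O)[O-])[O:8]1>>C/[CH:3]=[CH:1]/[C:2]([N+](=O)[O-])=[O:8]`.

The step drawn here, read from left to right, is a four-electron ring opening of a 2H-oxete.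

The reactant is a four-membered ring of three carbon atoms and one oxygen atom, with one carbon-carbon double bond inside the ring. Going round it, the members are C3, C1, C2 and O8, and the double bond joins C1 and C2. O8-C3 breaks, and it is the one bond that does. No bond forms between atoms that were unbonded in the reactant, and every other change is a change of order. O8-C2 rises to a double bond, so O8 ends as the oxygen of a carbonyl group on C2. C1-C3 rises to a double bond. C2-C1 drops to a single bond. Four bonds change between the two ends: one breaks, two rise to double bonds and one drops to a single bond.

The product `C/[CH:3]=[CH:1]/[C:2]([N+](=O)[O-])=[O:8]` is an open chain. The nitro group stays on C2, which now holds that group, the carbonyl oxygen O8 and C1. The methyl group stays on C3, which now holds that group, one hydrogen and the double bond to C1. C1 keeps its one hydrogen. As drawn, the methyl group and C2 stand on opposite sides of the C1-C3 double bond, and the product has no stereocentre. The bond to watch along the path is O8-C3, the one that breaks.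

How far a bond has come means the share that it has made of its change in Wiberg bond order between the path's two ends; energies are electronic, at B3LYP-D3(BJ)/def2-SVP, in the gas phase, counted from the minimum at the reactant end of the path. 19.9 kcal/mol up to the saddle point, -34.7 kcal/mol from end to end of the path. At the saddle point O8-C3 measures 2.01 Å (bond order 0.48). At the saddle point the breaking bond has come 50% of its way; its class, 209 steps computed alike, has a median of 48%, with eight of ten from 45% to 57%: this step lies inside that span. Cut in two at their median reaction energy, -27.6 kcal/mol, these steps part so: the more downhill half has its saddle points at a median of 48%, the other half at 50%: 2 points apart, the more downhill half the less far along, but step by step the tie is weak (a correlation of +0.23 between reaction energy and progress; under +0.50): in this class the two halves do not part clearly; this step is of the more downhill half. Over 87 classes computed alike the classes' saddle points lie at a median of 27% in the most downhill third of the classes, by their median reaction energies (-107.9 kcal/mol to -31.5 kcal/mol), of 39% in the middle third and of 51% in the third at the uphill end (-9.5 kcal/mol to +39.7 kcal/mol); this step's class, at -27.6 kcal/mol, stands in the middle third; for related steps textbooks know this direction, the more downhill the earlier the saddle point, as the Hammond postulate. In this step's class the bonds have come within 9 points of the class's median in eight of ten or more of the steps: so much to allow for on a next step of the class.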